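`COC(=O)[c:5]1[n:2][n:9][n:6](-c2ccc(OC)cc2)[n:3]1`

Which bonds have to be made and broken among C5, N2, N9, N6 and N3? The step is drawn as `COC(=O)[c:5]1[n:2][n:9][n:6](-c2ccc(OC)cc2)[n:3]1>>COC(=O)[C:5]#[N+:3][N-:6]c1ccc(OC)cc1.[N:2]#[N:9]`. The step drawn here, read from left to right, is a loss of dinitrogen from a 2-substituted tetrazole to a nitrile imine.

What stands on the left? The single molecule `COC(=O)[c:5]1[n:2][n:9][n:6](-c2ccc(OC)cc2)[n:3]1` is a tetrazole, a five-membered ring of one carbon and four nitrogens. Its ring runs C5, N2, N9, N6, N3 and back to C5. The methyl ester group sits on C5, and the para-methoxyphenyl group sits on N6.

What stands on the right? There are two molecules. The first, `COC(=O)[C:5]#[N+:3][N-:6]c1ccc(OC)cc1`, is the open-chain nitrile imine, in which the atoms run C5, N3, N6. It carries a formal positive charge on N3 and a formal negative charge on N6. The second, `[N:2]#[N:9]`, is dinitrogen, built from N2 and N9, which are neighbours in the ring.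

Which bonds are gone? Two bonds break, C5-N2 and N6-N9, and the ring is gone with them. C5 and N6 each part from one ring neighbour, and the pair N2 and N9 departs as one molecule.

Which bonds are new on the product side? Neither product holds a bond between atoms that were apart in the ring. The new features are two triple bonds: C5-N3 rises to a triple bond, and N9-N2 rises to a triple bond.

Each reaction energy is the difference between the separate, relaxed molecules of the two sides: what the product side has, less what the reactant side has; throughout this class one molecule becomes two; energies, geometries and harmonic frequencies alike come from B3LYP-D3(BJ)/def2-SVP, gas phase. In electronic energy the reaction energy is 18.6 kcal/mol, with zero-point energy 13.9 kcal/mol: this step's correction comes to -4.7 kcal/mol. Every vibration keeps some energy even at absolute zero, its zero-point energy; where one molecule splits, some of its vibrations turn into translation and rotation of the two parts, which takes from the product side's zero-point energy. For the 8,144 computed steps of whatever class in which one molecule becomes two, the largest with 24 non-hydrogen atoms, around a median of -3.8 kcal/mol, four in five of the corrections lie from -5.0 kcal/mol to -2.4 kcal/mol; for a step whose class is not counted, that gives: electronic reaction energy less 3.8 kcal/mol, margin 1.4 kcal/mol. Set apart as this class, 274 counted steps show a median correction of -5.2 kcal/mol, with -5.4 kcal/mol to -4.8 kcal/mol for four in five; the step told here stands over that range. The class's rule gives a further step's reaction energy with zero-point energy as its electronic reaction energy less 5.2 kcal/mol, give or take 0.4 kcal/mol (how far that range reaches from its median); such a margin covers the correction alone and says nothing of how accurate either reaction energy is. On this step the coarser rule gives 14.8 kcal/mol against 13.9 kcal/mol computed: 0.9 kcal/mol apart, inside the coarser rule's margin of 1.4 kcal/mol. With the class known, 18.6 kcal/mol less 5.2 kcal/mol comes to 13.4 kcal/mol, which leaves 0.5 kcal/mol to the computed 13.9 kcal/mol, outside the class's margin of 0.4 kcal/mol; here the class's rule comes nearer.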